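The drawn structures set out the case: `c1c(-n2cncn2)ccc(-c2n(C[C:8]#[CH:5])c3cc(F)cc(c3n2)F)c1.COc1ccc([N:6]=[N+:2]=[N-:1])cc1>>c1c(ccc(OC)c1)-[n:6]1[n:2][n:1][c:8]([cH:5]1)Cn1c(-c2ccc(cc2)-n2ncnc2)nc2c1cc(F)cc2F`. As drawn, the step is a cycloaddition of an azide to a terminal alkyne that gives the 1,4-triazole. In the substrate, the terminal alkyne C5-C8 hangs from a methylene group on a ring nitrogen of a difluorobenzimidazole, and that ring system also bears an aryl ring with a triazole substituent. C5 carries the hydrogen, and C8 carries the methylene group. The anisyl azide is joined to its ring through N6, with N2 in the middle and N1 at the terminus. Two bonds form: C5-N6 and C8-N1. In the product, N6, C5, C8, N1 and N2 make up the triazole ring, with the anisyl ring on N6 and the methylene group on C8.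

The forecaster was given the drawings, the changing bonds, the method and what was asked, but no number. The forecaster judged the alkyne to be unactivated. It reasoned that the methylene group would insulate the alkyne from the ring, so the electron-poor ring should offer only a small inductive pull. The forecaster thought the methoxy group would change little. It expected the barrier to come chiefly from the cost of bending the azide and the alkyne. The forecaster pictured the two large partners as a well-bound stacked pair. It reasoned that part of the stacking would be lost when the azide came into line with the alkyne, and that this would push the barrier up somewhat. The forecaster reasoned that N6 would carry the larger coefficient in the azide's highest occupied orbital. It expected C5-N6 to be the more advanced bond for that reason, with N6 approaching the open terminal carbon. The forecaster expected C8-N1 to be the longer bond, with N1 approaching the less open internal carbon.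

The source of both energies and geometries is a neural network potential, OrbMol v2. The potential mimics ωB97M-V/def2-TZVPD. A small network taught on like steps at the potential's target DFT level corrected geometries and energies alike. Throughout, counting starts at the complex of both partners, in gas-phase electronic energy. For the cycloaddition itself, the calculation yields a barrier of 23.7 kcal/mol. The blind forecast of 22.0 kcal/mol for the barrier came out 1.7 kcal/mol too low. The step as a whole carries a reaction energy of -67.8 kcal/mol between the minima at either end. The optimised product has C5-N6 measuring 1.35 Å in the path's last minimum and C8-N1 measuring 1.36 Å at the product end of the path. The start is one located arrangement of the partners, in one conformer, which need not be the lowest.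

For the saddle point, bond orders (Wiberg) and charges stem from GFN2-xTB. The alkyne there carries a bond order of 2.58 for C5-C8 at the transition state. The azide shows a bond order of 1.44 for N6-N2 and a bond order of 2.09 for N2-N1. The forming bonds stand at a bond order of 0.26 for C5-N6 and a bond order of 0.26 for C8-N1. The same structure has C5-N6 of length 2.11 Å at the transition state. The forecast of 2.05 Å for C5-N6 lay 0.06 Å too short. On the internal carbon, the structure has a C8-N1 distance of 2.16 Å at the transition state. The guess of 2.22 Å for C8-N1 proved 0.06 Å too long.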